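What is the barrier of the step `C[C:4]1=[C:8](C(F)(F)F)[CH2:6][C:5](=[O:7])[CH2:2]1>>C[C:4]([C:8](C(F)(F)F)=[CH2:6])=[CH2:2].[C-:5]#[O+:7]`, and how does the number depend on the way it is counted?

The ring as drawn has five members. The carbonyl carbon C5 sits between the methylene carbons C2 and C6, and the ring double bond joins C4, which carries a methyl group, to C8, which carries the trifluoromethyl group. The bonds C6-C5 and C2-C5 break. C6-C8 and C4-C2 each rise to a double bond, C8-C4 drops to a single bond, and C5-O7 becomes the triple bond of carbon monoxide.

As drawn, from left to right, this step is a cheletropic loss of carbon monoxide from a cyclic ketone to a diene.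

The forecaster reasoned that the step would trade two carbon-carbon single bonds and a ketone double bond for one new carbon-carbon double bond and the triple bond of carbon monoxide. It judged that this balance would be uphill in electronic energy. The forecaster thought that the trifluoromethyl group would twist the product diene and weaken its conjugation. For the barrier, the forecaster reasoned that two single bonds would have to stretch before the new bonds gave anything back. It thought that the substituents on the alkene carbons would be too remote to alter this cost.

Before any number, the convention: energies are given in electronic energy at ωB97M-V/def2-TZVP//B3LYP-D3(BJ)/def2-SVP in the gas phase, unless something else is named, and a barrier is counted from the reactant at its lowest located minimum. The calculation finds a 56.9 kcal/mol barrier in electronic energy above the reactant at its lowest located minimum at ωB97M-V/def2-TZVP//B3LYP-D3(BJ)/def2-SVP in the gas phase. The blind forecast of 47.0 kcal/mol for the barrier in electronic energy above the reactant at its lowest located minimum at ωB97M-V/def2-TZVP//B3LYP-D3(BJ)/def2-SVP in the gas phase lies 9.9 kcal/mol under the calculated value.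

The step has one reactant, so no pair of partners enters the count. The minimum at the reactant end of the path is a starting point of its own. For that choice the path has a 56.9 kcal/mol barrier in electronic energy above the minimum at the reactant end of the path at ωB97M-V/def2-TZVP//B3LYP-D3(BJ)/def2-SVP in the gas phase.

Now the level of theory. The barrier in electronic energy above the reactant at its lowest located minimum in the gas phase, always with the saddle point and the minima on both sides as optimised at B3LYP-D3(BJ)/def2-SVP, comes to 55.1 kcal/mol at B3LYP-D3(BJ)/def2-SVP, 54.7 kcal/mol at B3LYP/6-31G(d), 51.9 kcal/mol at B3LYP-D3(BJ)/def2-TZVP, 59.9 kcal/mol at ωB97X-D/def2-TZVP and 56.9 kcal/mol at ωB97M-V/def2-TZVP. Each of the following comparisons has one fixed reference. To begin with, set against B3LYP-D3(BJ)/def2-SVP, B3LYP/6-31G(d)//B3LYP-D3(BJ)/def2-SVP moves the barrier, counted from the reactant at its lowest located minimum, by 0.4 kcal/mol, which counts as about the same, both in electronic energy in the gas phase. In the second comparison, set against B3LYP-D3(BJ)/def2-SVP, B3LYP-D3(BJ)/def2-TZVP//B3LYP-D3(BJ)/def2-SVP lowers the barrier, counted from the reactant at its lowest located minimum, by 3.3 kcal/mol, both in electronic energy in the gas phase. In the third, set against B3LYP-D3(BJ)/def2-SVP, ωB97X-D/def2-TZVP//B3LYP-D3(BJ)/def2-SVP raises the barrier, counted from the reactant at its lowest located minimum, by 4.8 kcal/mol, both in electronic energy in the gas phase.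

Continuum solvent comes in at the end of the question. For one solvent, going from the gas phase to a conductor-like polarizable continuum model of toluene at B3LYP-D3(BJ)/def2-SVP, in electronic energy, raises the barrier, counted from the reactant at its lowest located minimum, by 1.4 kcal/mol, while going from the gas phase to the SMD (solvation model based on density) continuum model of toluene at B3LYP-D3(BJ)/def2-SVP, in electronic energy, raises the barrier, counted from the reactant at its lowest located minimum, by 3.4 kcal/mol. For the other, going from the gas phase to a conductor-like polarizable continuum model of acetonitrile at B3LYP-D3(BJ)/def2-SVP, in electronic energy, raises the barrier, counted from the reactant at its lowest located minimum, by 2.5 kcal/mol, while going from the gas phase to the SMD (solvation model based on density) continuum model of acetonitrile at B3LYP-D3(BJ)/def2-SVP, in electronic energy, raises the barrier, counted from the reactant at its lowest located minimum, by 4.4 kcal/mol.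

The step leads to the diene `C=C(C)C(=C)C(F)(F)F` and carbon monoxide `[C-]#[O+]`. The calculation arrives there with a 25.7 kcal/mol reaction energy in electronic energy between the minima at the two ends of the path at ωB97M-V/def2-TZVP//B3LYP-D3(BJ)/def2-SVP in the gas phase. A second figure is a 30.6 kcal/mol reaction energy in electronic energy between the minima at the two ends of the path at B3LYP-D3(BJ)/def2-SVP in the gas phase. A third figure is a 26.4 kcal/mol reaction energy in electronic energy between the separate, relaxed molecules of the two sides at ωB97M-V/def2-TZVP//B3LYP-D3(BJ)/def2-SVP in the gas phase. The blind forecast of 18.0 kcal/mol for the reaction energy in electronic energy between the separate, relaxed molecules of the two sides at ωB97M-V/def2-TZVP//B3LYP-D3(BJ)/def2-SVP in the gas phase lies 8.4 kcal/mol under the calculated value.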